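Which groups sit on or next to the reacting atoms of `FC(F)(F)[C:7](=[NH:2])[O:8][CH2:3]/[CH:5]=[CH:1]/c1ccc(Cl)cc1>>FC(F)(F)[C:7]([NH:2][C@@H:1](c1ccc(Cl)cc1)[CH:5]=[CH2:3])=[O:8]`?

As drawn, from left to right, this step is a [3,3]-sigmatropic rearrangement of an allylic imidate to an amide (the Overman type).

On the left, C7 carries the trifluoromethyl group, a double bond to N2 and a single bond to O8. N2 bears one hydrogen. O8 leads on to C3, a methylene carbon, and C3 is joined to C5. C5 and C1 share a double bond drawn trans, and each of them bears one hydrogen. C1 also carries the chlorophenyl ring, with chlorine para to C1. That ring is the only ring in the drawn molecule.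

Which bonds change between these atoms? One bond forms and one breaks. N2-C1 forms, joining the nitrogen to the carbon that carries the chlorophenyl ring. O8-C3 breaks, which frees the methylene end of the allyl chain from oxygen. The other four bonds change order: C7-O8 rises to a double bond, N2-C7 drops to a single bond, C3-C5 rises to a double bond, and C5-C1 drops to a single bond. No atom enters or leaves.

What shape do the reacting atoms take at the saddle point? There N2, C7, O8, C3, C5 and C1 form a ring of six atoms, and the ring is a chair.

What is new in the product? C7 is now an amide carbon, with a carbonyl oxygen in O8, a single bond to N2 and the trifluoromethyl group. N2 bears its hydrogen and C1. C1 is a stereocentre carrying hydrogen, the chlorophenyl ring, N2 and a vinyl group, whose double bond ends in the methylene carbon C3.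

On geometries from B3LYP-D3(BJ)/def2-SVP throughout: electronic energies in the gas phase, with barriers from the reactant at its lowest located minimum.

This step's barrier reads 31.0 kcal/mol at B3LYP-D3(BJ)/def2-SVP and 28.9 kcal/mol at B3LYP-D3(BJ)/def2-TZVP, a move by -2.1 kcal/mol.

The 85 steps of its class computed alike show -1.3 kcal/mol in the median for that change, eight of ten between -2.3 kcal/mol and -0.1 kcal/mol: this step lies inside that span.

For a next step of this class computed alike: add the class's median to the barrier at B3LYP-D3(BJ)/def2-SVP and allow for 1.2 kcal/mol: in eight of ten or more of these steps the sum lay that near the barrier at B3LYP-D3(BJ)/def2-TZVP.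

On this step itself 31.0 kcal/mol with the median added gives 29.7 kcal/mol, 0.8 kcal/mol from the 28.9 kcal/mol at B3LYP-D3(BJ)/def2-TZVP: within that allowance; without the median added the miss is 2.1 kcal/mol; this step is itself among the 85 steps counted. This step's barrier is better taken from ωB97M-V/def2-TZVP, which on the same geometries gives 35.9 kcal/mol.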